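`C/[CH:1]=[N+:8](/C)[O-:3].C/[N:9]=[CH:2]/CC(F)(F)F`

Bonds to make, by label: C1-N9 and O3-C2, in `C/[CH:1]=[N+:8](/C)[O-:3].C/[N:9]=[CH:2]/CC(F)(F)F>>C[C@H:1]1[N:8](C)[O:3][C@@H:2](CC(F)(F)F)[N:9]1C`. The step drawn here, read from left to right, is a 1,3-dipolar cycloaddition of a nitrone to an imine.

The nitrone is `C/[CH:1]=[N+:8](/C)[O-:3]`: C1 carries a methyl group and one hydrogen and is double-bonded to N8; N8 carries a methyl group and the formal positive charge, and is bonded to O3, which has the formal negative charge. The imine is `C/[N:9]=[CH:2]/CC(F)(F)F`: N9 carries a methyl group and is double-bonded to C2, and C2 carries one hydrogen and a methylene that bears the trifluoromethyl group. Two bonds form: C1-N9 joins the nitrone carbon to the imine nitrogen, and O3-C2 joins the nitrone oxygen to the imine carbon. C1-N8 drops to a single bond, and N9-C2 drops to a single bond. The product `C[C@H:1]1[N:8](C)[O:3][C@@H:2](CC(F)(F)F)[N:9]1C` is a five-membered ring, running C1, N8, O3, C2, N9 and back to C1, with no formal charge on N8 or O3 and with stereocentres at C1 and C2. At the saddle point the reacting atoms form a ring of five atoms; this is the endo case, with the methyl group on N9 pointing to the side of N8.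

The structures are the gas-phase ones throughout, and a solvent model is laid on them in single-point calculations; barriers are told in electronic energy, at B3LYP-D3(BJ)/def2-SVP; a barrier is counted from the separated molecules. For this step a barrier of 11.1 kcal/mol in a conductor-like polarizable continuum model of acetonitrile stands beside one of 10.4 kcal/mol in the SMD (solvation model based on density) continuum model of acetonitrile, a shift of -0.7 kcal/mol with the change of model. Among the steps counted for the class, 65 in all, the shifts centre on a median of -1.1 kcal/mol, with eight of ten inside -1.7 kcal/mol to -0.6 kcal/mol; this step, itself counted, lies within that span. When a further step of the class is taken up, take 1.1 kcal/mol off the value in the conductor-like model of acetonitrile, and the result estimates that step's barrier in the SMD model of acetonitrile; the margin on that is 0.6 kcal/mol, the farthest that the span runs from its median; the margin is as wide as the shift scatters in the class and says nothing of a model's accuracy; the margin of this class is larger than half of its median shift (0.6 kcal/mol against 1.1 kcal/mol): in eight of ten counted steps the barrier shifts the same way, by -1.7 kcal/mol at one end and -0.6 kcal/mol at the other. With this step's own numbers the rule reads 11.1 kcal/mol less 1.1 kcal/mol, or 10.0 kcal/mol; the barrier computed in the SMD model of acetonitrile is 10.4 kcal/mol, a distance of 0.4 kcal/mol, inside the margin; with nothing taken off the gap would be 0.7 kcal/mol.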